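How far have the two new bonds of this ring come by the time the pair reaches its saddle point? We put the step on the board: `C[N-:3][N+:1]#[C:6]C1CC1.N#CC[N:7]=[CH2:5]>>C[N:3]1[N:1]=[C:6](C2CC2)[N:7](CC#N)[CH2:5]1`. As drawn, from left to right, this step is a 1,3-dipolar cycloaddition of a nitrile imine to an imine. To name the players, partner A is `C[N-:3][N+:1]#[C:6]C1CC1`, which bears N1, N3 and C6, and partner B is `[CH2:5]=[N:7]CC#N`, which bears C5 and N7.

Let us read the drawing slowly. In partner A, N3 carries a methyl group and the formal negative charge. N1 carries the formal positive charge and is triple-bonded to C6, and C6 bears the cyclopropyl group. In partner B, the methylene end C5 is double-bonded to N7, and N7 bears a cyanomethyl group, a methylene with a cyano group on it.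

Two bonds form, C6-N7 and N3-C5, and no bond breaks as drawn. C6-N1 drops to a double bond, and N7-C5 drops to a single bond. The new ring has five members: N1, N3, C5, N7 and C6.

That leaves us with some open questions. How long are the new contacts at the saddle point? Does one bond stand further along than the other? Where between the two ends does this point lie?

We begin with the geometry. The optimised structure has 2.24 Å for C6-N7 and 2.30 Å for N3-C5 at the transition state. For comparison, we write down a C6-N7 distance of 1.41 Å at the product end of the path and an N3-C5 distance of 1.46 Å.

Lengths alone give us no measure of progress, so we need a definition: by bond order is meant the Wiberg bond order in the IAO basis, by charge the IAO charge, at B3LYP-D3(BJ)/def2-SVP. On the new bonds we read C6-N7 with a bond order of 0.22 at the transition state and N3-C5 with a bond order of 0.25. The bonds that started out as multiple bonds stand at C6-N1 with a bond order of 2.04 and N7-C5 with a bond order of 1.70. On average the two forming bonds stand at 22% of their change in bond order, and at the transition state, N3-C5 and C6-N7 are about equally far along. In the calculation, this is an early transition state, and the path has a single stage.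

Energies come next, and unless something else is named, barriers are counted from the separated molecules and given in free energy (harmonic, 1 M), in the gas phase, at B3LYP-D3(BJ)/def2-TZVP//B3LYP-D3(BJ)/def2-SVP. Two pairings of frontier orbitals are open to us, so which one has the smaller gap? Here the gap from the HOMO of partner B to the LUMO of partner A at B3LYP-D3(BJ)/def2-SVP, 7.4 eV, is larger than the gap from the HOMO of partner A to the LUMO of partner B at B3LYP-D3(BJ)/def2-SVP, 4.8 eV.

What does it cost to bend each partner into shape? We find that the electronic distortion energy of partner A at B3LYP-D3(BJ)/def2-SVP in the gas phase, 10.8 kcal/mol, is larger than that of partner B, 3.9 kcal/mol. On the other side of the ledger stands an electronic interaction energy of -17.3 kcal/mol between the two distorted partners at the transition state at B3LYP-D3(BJ)/def2-SVP in the gas phase.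

How high is the climb itself? The calculation gives a barrier of 12.9 kcal/mol above the separated molecules, in free energy (harmonic, 1 M) at B3LYP-D3(BJ)/def2-TZVP//B3LYP-D3(BJ)/def2-SVP in the gas phase. And where does the step end? The ring closes with a -37.7 kcal/mol reaction energy between the separate, relaxed molecules of the two sides, in free energy (harmonic, 1 M) at B3LYP-D3(BJ)/def2-TZVP//B3LYP-D3(BJ)/def2-SVP in the gas phase. For steps of this kind the more reliable ωB97M-V/def2-TZVP puts the reaction energy about 12 kcal/mol lower than B3LYP-D3(BJ)/def2-TZVP does, which would make it about -50 kcal/mol in free energy for this step.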